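Bonds to deal with in `CCC[C@@:6]1(CC)[CH2:3][C:8](=O)[O:1]1>>CCC[C:6](CC)=[CH2:3].O=[C:8]=[O:1]`: C3-C8 and C6-O1 have to break; C3-C6 rises to a double bond, and O1-C8 rises to a double bond as well. The step drawn here, read from left to right, is a loss of carbon dioxide from a beta-lactone ([2+2] cycloreversion to an alkene).

The left side is one molecule, `CCC[C@@:6]1(CC)[CH2:3][C:8](=O)[O:1]1`, a lactone with a four-membered ring. Ring atoms in order: O1, C8, C3, C6, and back to O1. C8 is the carbonyl carbon and carries an unlabelled oxygen as its double-bonded partner. C3 is a methylene with two hydrogens. C6 carries an ethyl group and a propyl group, has no hydrogen, and is drawn as a stereocentre. The right side is two separate molecules. One is the alkene `[CH2:3]=[C:6](CC)CCC`: C3 is its terminal methylene end and C6 its inner alkene carbon, which has lost its stereo mark. The other is carbon dioxide, `O=[C:8]=[O:1]`: C8 stands in the middle, with O1 on one side and the unlabelled oxygen on the other. O1 was the ring oxygen, bonded to C6 on the left; on the right its sole partner is C8.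

The comparison is of electronic energies in the gas phase; the two levels differ in how the energy is computed, not in the structures: the geometries are those of B3LYP-D3(BJ)/def2-SVP; reaction energies are differences between the separate, relaxed molecules of the two sides. For this step the calculation gives a reaction energy of -5.9 kcal/mol at M06-2X/def2-TZVP and of -4.3 kcal/mol at ωB97M-V/def2-TZVP: the reaction energy shifts by +1.6 kcal/mol. Over 172 counted steps of this class, the median shift is +1.9 kcal/mol, with eight of ten between +1.2 kcal/mol and +2.3 kcal/mol; among those counted, this step lies inside that span. On a further step of the class, the reaction energy at ωB97M-V/def2-TZVP is estimated as the one at M06-2X/def2-TZVP plus 1.9 kcal/mol, usually to within 0.7 kcal/mol (how far that span reaches from its median); that margin is on the change of level alone. Worked on this step, -5.9 kcal/mol plus 1.9 kcal/mol makes -4.0 kcal/mol; the calculation at ωB97M-V/def2-TZVP has -4.3 kcal/mol, a gap of 0.3 kcal/mol, inside the margin.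

How often such an estimate holds was counted on some computed cases of the class; for further cases it may hold less often.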